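The reacting atoms of this case can be read from the drawing before any energy enters. In the azide `Cc1ccc([N:8]=[N+:9]=[N-:7])cc1` a chain of three nitrogens is attached to a tolyl ring through N8; N9 stands in the middle of the chain and N7 at its free end, with no substituent. As drawn, N9 carries the formal positive charge and N7 the formal negative one. In `C[C:5]#[C:1]Br` the two carbons of the triple bond differ: C5 carries a methyl group and C1 carries a bromine atom. With the labels in place, the step is drawn as `Cc1ccc([N:8]=[N+:9]=[N-:7])cc1.C[C:5]#[C:1]Br>>Cc1ccc(-[n:8]2[n:9][n:7][c:1](Br)[c:5]2C)cc1`.

As drawn, from left to right, this step is a 1,3-dipolar cycloaddition of an azide to an alkyne.

Two bonds form, N8-C5 and N7-C1. The pairing is thus fixed by the drawing: the nitrogen with the tolyl ring meets the carbon with the methyl group, and the terminal nitrogen meets the carbon with the bromine. The product as drawn holds a five-membered ring of three nitrogens and two carbons. In that ring the tolyl ring, the methyl group and the bromine atom all remain on the atoms that carried them. N9 gains no new bond and stands between N8 and N7 in the ring, and C5-C1 is a ring bond. The discussion concerns this one pairing of atoms alone.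

Two conventions govern what comes next. The level is B3LYP-D3(BJ)/def2-SVP in the gas phase, the energies are given in electronic energy and a barrier is counted from the complex of the two partners, unless something else is named. Bond orders are Wiberg bond orders in the IAO basis. The path has a single stage.

The atoms to look at along the computed path are N8 and C5, and N7 and C1: 26% into the stretch of the path in which the bonds change, the electronic energy at B3LYP-D3(BJ)/def2-SVP in the gas phase stands at 22.6 kcal/mol above the complex of the two partners; N8-C5 is 2.29 Å long (bond order 0.22), N7-C1 is 2.17 Å long (0.28). Where does the transition state lie? The transition state is reached at 27% of the stretch of the path in which the bonds change. How high is the barrier? The computed climb comes out as a barrier of 22.6 kcal/mol at B3LYP-D3(BJ)/def2-SVP in the gas phase, in electronic energy, above the complex of the two partners. Beside it stands a barrier of 26.4 kcal/mol at ωB97M-V/def2-TZVP//B3LYP-D3(BJ)/def2-SVP in the gas phase, in electronic energy, above the complex of the two partners. How far have the bond changes come at the transition state? Judged by how far the bond changes have come at the transition state, 21% on average (under 40% early, over 60% late), the transition state is early; the per cent of the stretch says where it lies on the way, which is another measure.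

Look next, once again, at N8 and C5, and at N7 and C1: 48% into the stretch of the path in which the bonds change, the electronic energy at B3LYP-D3(BJ)/def2-SVP in the gas phase stands at 15.2 kcal/mol above the complex of the two partners; N8-C5 is 2.08 Å long (bond order 0.48), N7-C1 is 1.86 Å long (0.64). The point at 48% of that stretch is not the path's end: its energy stands 81.5 kcal/mol above the minimum at the product end of the path. The calculation gives a -66.3 kcal/mol reaction energy at B3LYP-D3(BJ)/def2-SVP in the gas phase, in electronic energy, between the minima at the two ends of the path.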